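The bonds to make and break stand in `CC(C)[C:1](=[O:6])[N:7](C)[Si:8](C)(C)C>>CC(C)/[C:1]([O:6][Si:8](C)(C)C)=[N:7]\C`: Si8-O6 forms and Si8-N7 breaks. Let us read the left side atom by atom. C1 carries an isopropyl group, a double bond to O6 and a single bond to N7. N7 carries a methyl group and Si8, and Si8 carries three methyl groups. On the right side C1 keeps its isopropyl group, O6 holds Si8, and N7 keeps its methyl group beside C1. N7-C1 rises to a double bond, and C1-O6 drops to a single bond.

Let us count neighbours too. Si8 has four on each side: three methyl carbons and one further atom, N7 on the left and O6 on the right. O6 has one neighbour on the left, C1, and two on the right, C1 and Si8. N7 has three neighbours on the left and two on the right. C1 is bonded to both O6 and N7 on either side, so the silicon group passes between two atoms that share one neighbour.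

The step drawn here, read from left to right, is a 1,3-shift of a silyl group from nitrogen to oxygen.

Two conventions go up in the corner of the board. For everything that carries a number, barriers are counted from the minimum at the reactant end of the path; unless something else is named they are given in electronic energy, in the gas phase, at B3LYP-D3(BJ)/def2-SVP. Beside that, by bond order is meant the Wiberg bond order in the IAO basis, by charge the IAO charge.

Three matters stay open for us: the height of the barrier, the place of the transition state, and the energy gap between the two ends of the path. We follow Si8 along that path and keep our eyes on its distances to O6 and N7: at 24% of the stretch of the path in which the bonds change the electronic energy at B3LYP-D3(BJ)/def2-SVP in the gas phase is 13.7 kcal/mol above the minimum at the reactant end of the path, with Si8-O6 at 2.24 Å (bond order 0.21), Si8-N7 at 1.91 Å (0.62).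

How high is the barrier for taking Si8 from N7 to O6? The climb comes out as a barrier of 17.0 kcal/mol in electronic energy above the minimum at the reactant end of the path at B3LYP-D3(BJ)/def2-SVP in the gas phase, and beside it stands a barrier of 15.1 kcal/mol in electronic energy above the minimum at the reactant end of the path at ωB97M-V/def2-TZVP//B3LYP-D3(BJ)/def2-SVP in the gas phase.

Where does the transition state for this passage of Si8 lie? The transition state lies at 45% of the stretch of the path in which the bonds change. Judged by how far the bond changes have come at the transition state, 50% on average (under 40% early, over 60% late), the transition state is central; the per cent of the stretch says where it lies on the way, which is another measure. The path runs in two stages through a single transition state, with no minimum between them.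

Back to Si8 and its distances to O6 and N7: at 100% of the stretch of the path in which the bonds change the electronic energy at B3LYP-D3(BJ)/def2-SVP in the gas phase is 6.7 kcal/mol above the minimum at the reactant end of the path, with Si8-O6 at 1.75 Å (bond order 0.68), Si8-N7 at 2.66 Å (0.08). Still, the point at 100% of that stretch is not the path's end: its energy stands 3.1 kcal/mol above the minimum at the product end of the path. The calculation arrives at a 3.6 kcal/mol reaction energy in electronic energy between the minima at the two ends of the path at B3LYP-D3(BJ)/def2-SVP in the gas phase.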